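Take the reaction as drawn for the bromo member: `Br[C:6]([CH:7]=[CH2:1])=[CH2:9].C[C:3](C=O)=[CH2:8]>>C[C@:3]1(C=O)[CH2:9][C:6](Br)=[CH:7][CH2:1][CH2:8]1`. The diene `[CH2:1]=[CH:7][C:6](=[CH2:9])Br` carries bromine on C6, and C6 stands next to C9, one end of the diene. C6 itself forms no new bond. In the dienophile `[CH2:8]=[C:3](C)C=O`, C3 carries a methyl and a formyl group, and C8 is the bare methylene end. C1-C8 forms, C9-C3 forms, and C7-C6 rises to a double bond, while C1-C7, C6-C9 and C3-C8 drop to single bonds. Now change one thing: the methoxy member has a methoxy group on C6 in place of bromine, `C=CC(=C)OC`. Where does each reaction end? In a ring of six carbons, `C[C@@]1(C=O)CCC=C(Br)C1` for the bromo member and `COC1=CCC[C@](C)(C=O)C1` for the methoxy member.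

What did a forecaster make of this from the structures alone? The forecaster reasoned that the methoxy group would make the diene rich in electrons, with a high occupied orbital. It reasoned that bromine would leave the diene poorer at donating into the dienophile. The forecaster thought that density pushed onto C9 by the methoxy group would make the drawn pairing a mismatch. The forecaster concluded that the general gain from the donor would outweigh this penalty. It concluded that the methoxy member would have the lower barrier by a margin that the mismatch would trim.

For the energies, unless something else is named, barriers are counted from the separated molecules and given in electronic energy, in the gas phase, at ωB97M-V/def2-TZVP//B3LYP-D3(BJ)/def2-SVP. The blind forecast that the methoxy member would have the lower barrier does not hold: the barrier in electronic energy above the separated molecules at ωB97M-V/def2-TZVP//B3LYP-D3(BJ)/def2-SVP in the gas phase for the methoxy member, 21.6 kcal/mol, is higher than that for the bromo member, 19.7 kcal/mol. As for the size, the blind forecast of 2.0 kcal/mol for the gap by which the methoxy member would lie below the other, both barriers taken in electronic energy above the separated molecules at ωB97M-V/def2-TZVP//B3LYP-D3(BJ)/def2-SVP in the gas phase, came out 3.9 kcal/mol too large. How far apart do the two members sit? The barrier in electronic energy above the separated molecules at ωB97M-V/def2-TZVP//B3LYP-D3(BJ)/def2-SVP in the gas phase of the bromo member lies 1.9 kcal/mol below that of the methoxy member.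

Now go to the transition states, each with a ring of six reacting atoms and an exo arrangement. The changed group stands next to C9. Your question goes to C9-C3. For bond progress, the bond orders are of Wiberg's kind, in the IAO basis, at B3LYP-D3(BJ)/def2-SVP. The two members are about the same in the C9-C3 distance, the share of its change in bond order that C1-C8 has made and the share of its change in bond order that C9-C3 has made, all at the transition state.

What about the other end of the diene, where C1 meets C8? C1-C8 at the transition state of the methoxy member, 1.99 Å, is shorter than that bond at the transition state of the bromo member, 2.06 Å. And inside each member? At the transition state of the bromo member, C1-C8 is further along than C9-C3, and at the transition state of the methoxy member, C1-C8 is further along than C9-C3. The transition state is early in both members.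

Where does the step end in energy? The reaction energy in electronic energy between the separate, relaxed molecules of the two sides at ωB97M-V/def2-TZVP//B3LYP-D3(BJ)/def2-SVP in the gas phase for the methoxy member, -43.4 kcal/mol, is higher than that for the bromo member, -44.8 kcal/mol.

And the C1-C8 distance at the transition state: does it go along with the barrier in this pair?

In this pair the lower barrier in electronic energy above the separated molecules at ωB97M-V/def2-TZVP//B3LYP-D3(BJ)/def2-SVP in the gas phase goes with the longer C1-C8 distance at the transition state.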